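How high is the barrier of this step, and how far does that number differ from one level of theory to another?

Start with the structures as drawn: `CCC(=O)[N-:6][N+:3](C)=[CH2:7].FC[C:1]#[CH:8]>>CCC(=O)[N:6]1[N:3](C)[CH2:7][CH:8]=[C:1]1CF`. On the left, N6 carries the formal negative charge and the propanoyl group. Its neighbour N3 carries the formal positive charge and a methyl group, and it is double-bonded to the methylene end C7. In the alkyne, C1 bears the fluoromethyl group, and C8 is the terminal carbon with its hydrogen. Reading across the arrow, C7-C8 forms and N6-C1 forms, so a five-membered ring closes through N6, N3, C7, C8 and C1. C7-N3 drops to a single bond, and C8-C1 is a double bond in the product.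

The step drawn here, read from left to right, is a 1,3-dipolar cycloaddition of an azomethine imine to an alkyne.

The saddle point and the minima on both sides were optimised at B3LYP-D3(BJ)/def2-SVP, and every other level is a single point on those geometries. Three questions stand open. How high is the barrier at the geometry's own level? What does each other level give for this saddle point? How far does each value lie from the geometry's own?

Unless something else is named, an energy here is an electronic energy at B3LYP-D3(BJ)/def2-SVP in the gas phase and a barrier is counted from the separated molecules. The climb comes out as a 5.6 kcal/mol barrier at B3LYP-D3(BJ)/def2-SVP in the gas phase, in electronic energy, above the separated molecules.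

Take first the level that changes the basis set alone. The calculation has a 4.7 kcal/mol barrier at B3LYP-D3(BJ)/6-31G(d)//B3LYP-D3(BJ)/def2-SVP in the gas phase, in electronic energy, above the separated molecules. The next two levels share a basis set and differ in functional. The step carries a 7.3 kcal/mol barrier at PBE0-D3(BJ)/def2-TZVP//B3LYP-D3(BJ)/def2-SVP in the gas phase, in electronic energy, above the separated molecules. Next comes a 10.8 kcal/mol barrier at ωB97M-V/def2-TZVP//B3LYP-D3(BJ)/def2-SVP in the gas phase, in electronic energy, above the separated molecules. The remaining level keeps the basis set of the geometry's own level and names another functional. Computed there, the step has an 8.4 kcal/mol barrier at ωB97X-D/def2-SVP//B3LYP-D3(BJ)/def2-SVP in the gas phase, in electronic energy, above the separated molecules.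

Now the other end of the path, the product. The geometry's own level has a reaction energy of -68.6 kcal/mol at B3LYP-D3(BJ)/def2-SVP in the gas phase, in electronic energy, between the separate, relaxed molecules of the two sides. Taking the levels in the order used for the barriers, the step carries a reaction energy of -68.7 kcal/mol at B3LYP-D3(BJ)/6-31G(d)//B3LYP-D3(BJ)/def2-SVP in the gas phase, in electronic energy, between the separate, relaxed molecules of the two sides. Next stands a reaction energy of -70.1 kcal/mol at PBE0-D3(BJ)/def2-TZVP//B3LYP-D3(BJ)/def2-SVP in the gas phase, in electronic energy, between the separate, relaxed molecules of the two sides. Then comes a reaction energy of -66.8 kcal/mol at ωB97M-V/def2-TZVP//B3LYP-D3(BJ)/def2-SVP in the gas phase, in electronic energy, between the separate, relaxed molecules of the two sides. The list closes with a reaction energy of -75.2 kcal/mol at ωB97X-D/def2-SVP//B3LYP-D3(BJ)/def2-SVP in the gas phase, in electronic energy, between the separate, relaxed molecules of the two sides.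

That leaves the third question, with the barriers set against the geometry's own level, one level at a time. For the level with the other basis set, from B3LYP-D3(BJ)/def2-SVP to B3LYP-D3(BJ)/6-31G(d)//B3LYP-D3(BJ)/def2-SVP the barrier, counted from the separated molecules, moves by 0.9 kcal/mol: the two values count as about the same; both barriers are in electronic energy in the gas phase. Turning to the pair that share a basis set, from B3LYP-D3(BJ)/def2-SVP to PBE0-D3(BJ)/def2-TZVP//B3LYP-D3(BJ)/def2-SVP the barrier, counted from the separated molecules, rises by 1.7 kcal/mol; both barriers are in electronic energy in the gas phase. For the second of that pair, from B3LYP-D3(BJ)/def2-SVP to ωB97M-V/def2-TZVP//B3LYP-D3(BJ)/def2-SVP the barrier, counted from the separated molecules, rises by 5.2 kcal/mol; both barriers are in electronic energy in the gas phase. And for the remaining level, from B3LYP-D3(BJ)/def2-SVP to ωB97X-D/def2-SVP//B3LYP-D3(BJ)/def2-SVP the barrier, counted from the separated molecules, rises by 2.8 kcal/mol; both barriers are in electronic energy in the gas phase.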